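`[Au+:1]<-1(<-[C:3](#[C:6]1C)c1cc(-c2c(OC)c(OC)c(cc2)OC)ccc(=[O:4])c1[NH2:5])<-[P:7](C(C)C)(C(C)C)C(C)C`

Next to the metal sit P7 and the side-on alkyne C3-C6, whose C6 carries a methyl group and whose C3 is bonded to a seven-membered ring. That ring bears the amino nitrogen N5 and the carbonyl oxygen O4 on neighbouring carbons, and a trimethoxyphenyl group further round. The step reads `[Au+:1]<-1(<-[C:3](#[C:6]1C)c1cc(-c2c(OC)c(OC)c(cc2)OC)ccc(=[O:4])c1[NH2:5])<-[P:7](C(C)C)(C(C)C)C(C)C>>[Au:1]([C:3]1c2c([NH2+:5][C:6]=1C)c(ccc(-c1ccc(OC)c(c1OC)OC)c2)=[O:4])<-[P:7](C(C)C)(C(C)C)C(C)C`. In the end structure N5 is an ammonium nitrogen in a five-membered ring fused to the seven-membered ring. At the start Au1 holds triisopropylphosphine. What happens here is the attack of an ortho heteroatom on an aryl alkyne bound to gold. In the drawing C6-N5 forms, and Au1-C6 breaks. Structures and energies were computed with OrbMol v2 (a neural network potential). The system carries a single positive charge, with no counterion.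

The forecaster was given the structures, the type of step, the method and a remark on the start, and no number. The forecaster pictured gold slipping towards C3 as the attack developed, which left C6 electrophilic, with the methyl group there stabilising positive charge at the price of some crowding. It judged N5 a poor nucleophile, its lone pair pushed into the tropone carbonyl, and saw attack sacrificing that push-pull conjugation. It held the remote trimethoxyphenyl group to matter little, counted the endo reach of N5 across to the far alkyne carbon as geometric strain, and took the electron-rich phosphine to dull the alkyne a little further. From these it settled on a moderate barrier, above that for a simple amine. It saw the end structure as a vinyl gold species with a very acidic, non-aromatic ammonium at N5, relieved a little by a hydrogen bond to O4, and reckoned the gain from turning a pi bond into sigma bonds largely offset by lost conjugation and by charge localised in the gas phase, leaving the step mildly uphill. It reasoned that an uphill step pointed to a fairly late saddle point, with the new bond still unfinished and gold almost sigma-bound to C3.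

OrbMol v2 imitates ωB97M-V/def2-TZVPD, and a small network trained at this level on similar steps corrected the electronic energies. Zero-point energy is left out of the electronic energies. The zero is the first minimum, with gas-phase electronic energy, where nothing else is named. The calculation finds a saddle point 15.9 kcal/mol above the start in electronic energy. One starting conformer lies behind the barrier. The second minimum sits 11.9 kcal/mol below the first in electronic energy. The path carries a return barrier of 27.8 kcal/mol in electronic energy. Alongside stands a barrier that comes to 17.3 kcal/mol in free energy (298 K, one atmosphere, low modes treated after Grimme). Thermal terms stem from the uncorrected potential. In free energy at 298 K, the end minus the start is -8.2 kcal/mol.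

C6-N5 is 2.26 Å in the transition structure and 1.50 Å in the second minimum. In the first minimum Au1-C6 is 2.28 Å, at the saddle point 2.79 Å, in the second minimum 3.13 Å. Au1-C3 is 2.34 Å in the first minimum, 2.11 Å at the transition state and 2.07 Å in the second minimum. The angle Au1-C3-C6 runs from 72° through 109° at the saddle to 132°. At the saddle point C3-C6 stands at 1.26 Å; it is 1.23 Å in the first minimum and 1.34 Å in the second minimum. In the first minimum Au1-P7 is 2.31 Å, at the saddle point 2.31 Å, in the second minimum 2.32 Å. At the transition state the angle P7-Au1-C3 is 170°, in the second minimum 172°. The distance H5···O4 comes to 2.1 Å in the transition structure, against 2.0 Å in the first minimum and 2.6 Å in the second minimum.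

How did the forecast fare? The guess for the barrier in electronic energy, 19.0 kcal/mol, ended up 3.1 kcal/mol too high. On the end minus the start in electronic energy the forecaster said 6.0 kcal/mol, which is 17.9 kcal/mol too high. The guess of 1.90 Å for C6-N5 in the transition structure lay 0.36 Å too short. On Au1-C6 in the transition state the forecaster offered 2.85 Å, which is 0.06 Å too long.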